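Study notes, groups first, reading off `C/[CH:9]=[CH:4]/[CH:3]=[CH2:2].CCOC[CH:7]=[O:5]>>CCOC[C@H:7]1[C@H:9](C)[CH:4]=[CH:3][CH2:2][O:5]1`: C9 carries a methyl group, C2 is a bare methylene end, C7 is the aldehyde carbon and bears the ethoxymethyl group, and O5 is its carbonyl oxygen. C9-C7 and C2-O5 are the two new bonds, and they close a six-membered ring containing O5. C9-C4, C3-C2 and C7-O5 each drop to a single bond, and C4-C3 rises to a double bond.

As drawn, from left to right, this step is a hetero-Diels-Alder reaction of a diene with a heterodienophile.

Now the forecast. The forecaster reasoned that the aldehyde had no Lewis acid beside it and no strongly withdrawing group on it. The forecaster judged the ethoxymethyl group on C7 to be a weak inductive acceptor with no real conjugative activation. The forecaster thought the methyl group on C9 would raise the diene's donor ability a little and ease the attack. The forecaster concluded that the aldehyde was essentially unactivated, and that the barrier should stand above that of an activated all-carbon case. The forecaster reasoned that three pi bonds would be traded for two sigma bonds and one new pi bond. The forecaster expected the lost carbonyl pi bond to make the step less downhill than its all-carbon counterpart. The step should still be moderately exothermic.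

Convention for everything below: the level is ωB97M-V/def2-TZVP//B3LYP-D3(BJ)/def2-SVP in the gas phase, the energies are given in electronic energy and a barrier is counted from the separated molecules, unless something else is named. This step's numbers are for its exo transition state, which lies above the endo one.

The calculation finds a barrier that comes to 29.5 kcal/mol in electronic energy above the separated molecules at ωB97M-V/def2-TZVP//B3LYP-D3(BJ)/def2-SVP in the gas phase. On the height of the climb, the blind forecast of 27.0 kcal/mol for the barrier in electronic energy above the separated molecules at ωB97M-V/def2-TZVP//B3LYP-D3(BJ)/def2-SVP in the gas phase lies 2.5 kcal/mol under the calculated value.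

Same saddle point, other kinds of energy. Next up is a barrier that comes to 32.4 kcal/mol in electronic energy with zero-point energy above the separated molecules at ωB97M-V/def2-TZVP//B3LYP-D3(BJ)/def2-SVP in the gas phase. After that comes a barrier that comes to 31.1 kcal/mol in enthalpy above the separated molecules at ωB97M-V/def2-TZVP//B3LYP-D3(BJ)/def2-SVP in the gas phase.

The free energy of activation is the gap in free energy between the saddle point and the starting molecules, the quantity that goes into a rate constant.

The harmonic route gives a barrier that comes to 46.1 kcal/mol in free energy (harmonic, 1 atm) above the separated molecules at ωB97M-V/def2-TZVP//B3LYP-D3(BJ)/def2-SVP in the gas phase. The low-mode treatment gives a barrier that comes to 46.7 kcal/mol in free energy (low modes after Grimme, 1 atm) above the separated molecules at ωB97M-V/def2-TZVP//B3LYP-D3(BJ)/def2-SVP in the gas phase. The standard state comes last: the harmonic route ends at a barrier that comes to 44.2 kcal/mol in free energy (harmonic, 1 M) above the separated molecules at ωB97M-V/def2-TZVP//B3LYP-D3(BJ)/def2-SVP in the gas phase, the low-mode route at a barrier that comes to 44.8 kcal/mol in free energy (low modes after Grimme, 1 M) above the separated molecules at ωB97M-V/def2-TZVP//B3LYP-D3(BJ)/def2-SVP in the gas phase.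

Now the same geometries under other methods. Side by side, on the geometries optimised at B3LYP-D3(BJ)/def2-SVP, the saddle point's and those of the minima on both sides, the barrier in electronic energy above the separated molecules in the gas phase comes to 22.3 kcal/mol at B3LYP-D3(BJ)/def2-SVP, 24.5 kcal/mol at M06-2X/6-31G(d), 29.1 kcal/mol at M06-2X/def2-TZVP, 26.2 kcal/mol at ωB97X-D/def2-SVP and 29.5 kcal/mol at ωB97M-V/def2-TZVP. Measured against the geometry's own level, in electronic energy in the gas phase, the change from B3LYP-D3(BJ)/def2-SVP to M06-2X/6-31G(d)//B3LYP-D3(BJ)/def2-SVP raises the barrier, counted from the separated molecules, by 2.2 kcal/mol. Likewise, in electronic energy in the gas phase, the change from B3LYP-D3(BJ)/def2-SVP to M06-2X/def2-TZVP//B3LYP-D3(BJ)/def2-SVP raises the barrier, counted from the separated molecules, by 6.8 kcal/mol. The same comparison for the remaining level: in electronic energy in the gas phase, the change from B3LYP-D3(BJ)/def2-SVP to ωB97X-D/def2-SVP//B3LYP-D3(BJ)/def2-SVP raises the barrier, counted from the separated molecules, by 3.9 kcal/mol.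

Continuum solvent comes last. For the first solvent, at B3LYP-D3(BJ)/def2-SVP, in electronic energy, a conductor-like polarizable continuum model of acetonitrile in place of the gas phase raises the barrier, counted from the separated molecules, by 1.2 kcal/mol. With the second model, at B3LYP-D3(BJ)/def2-SVP, in electronic energy, the SMD (solvation model based on density) continuum model of acetonitrile in place of the gas phase raises the barrier, counted from the separated molecules, by 1.2 kcal/mol. Turning to the other solvent, at B3LYP-D3(BJ)/def2-SVP, in electronic energy, a conductor-like polarizable continuum model of toluene in place of the gas phase moves the barrier, counted from the separated molecules, by 0.7 kcal/mol: the two values count as about the same. Its second model completes the set: at B3LYP-D3(BJ)/def2-SVP, in electronic energy, the SMD (solvation model based on density) continuum model of toluene in place of the gas phase raises the barrier, counted from the separated molecules, by 1.2 kcal/mol.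

Last, where the step leads. The path ends on a reaction energy of -23.2 kcal/mol in electronic energy between the minima at the two ends of the path at ωB97M-V/def2-TZVP//B3LYP-D3(BJ)/def2-SVP in the gas phase. The geometry's own level has a reaction energy of -21.8 kcal/mol in electronic energy between the minima at the two ends of the path at B3LYP-D3(BJ)/def2-SVP in the gas phase. The two sides apart show a reaction energy of -26.0 kcal/mol in electronic energy between the separate, relaxed molecules of the two sides at ωB97M-V/def2-TZVP//B3LYP-D3(BJ)/def2-SVP in the gas phase. The blind forecast of -20.0 kcal/mol for the reaction energy in electronic energy between the separate, relaxed molecules of the two sides at ωB97M-V/def2-TZVP//B3LYP-D3(BJ)/def2-SVP in the gas phase lies 6.0 kcal/mol over the calculated value.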